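The question is which bonds change in `[CH:3]#[N+:4][NH-:5].CC/[CH:2]=[CH:8]\C>>CC[C@H:2]1[CH:3]=[N:4][NH:5][C@H:8]1C`, and how high the barrier of this step stands.

On the left, `[CH:3]#[N+:4][NH-:5]` carries one hydrogen on C3 and one hydrogen on N5, and these are the only groups on its chain of three atoms C3, N4 and N5. N4 bears the formal positive charge and N5 the formal negative charge. The partner `CC/[CH:2]=[CH:8]\C` is a pentene: C2 carries one hydrogen and an ethyl group, C8 carries one hydrogen and a methyl group, and the ethyl and methyl groups are drawn cis across C2-C8.

As drawn, from left to right, this step is a 1,3-dipolar cycloaddition of a nitrile imine to an alkene.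

The two ends of the chain are the atoms that bond to the alkene. Two bonds form. C3-C2 joins the terminal carbon of the nitrile imine to the alkene carbon that bears the ethyl group. N5-C8 joins the terminal nitrogen to the alkene carbon that bears the methyl group. C3-N4 drops to a double bond, and C2-C8 drops to a single bond. N4-N5 is drawn as a single bond on both sides of the arrow. At the saddle point the reacting atoms C2, C3, N4, N5 and C8 form a ring of five atoms.

The product `CC[C@H:2]1[CH:3]=[N:4][NH:5][C@H:8]1C` is neutral as drawn, and what is new in it is a five-membered ring closed by C3-C2 and N5-C8. C2 and C8 are now stereocentres, each bearing one hydrogen and its alkyl group, C3 bears one hydrogen, N4 bears none, and N5 bears one.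

Counted from the separated molecules; in this class two molecules meet at the saddle point; all at B3LYP-D3(BJ)/def2-SVP, geometries and harmonic frequencies too, as ideal gases at 298.15 K and 1 atm each. From electronic to Gibbs free energy a barrier adds three changes: zero-point energy, thermal enthalpy, and entropy times minus the temperature. 6.3 kcal/mol in electronic energy, 19.2 kcal/mol in free energy: a correction of +12.9 kcal/mol. Two molecules become one unit at the saddle point, so free motion turns into vibration: the entropy term alone comes to +12.4 kcal/mol. In the 176 reactions counted for this class the median correction is +13.2 kcal/mol, four in five from +12.5 kcal/mol to +14.3 kcal/mol; here it lies inside that range. For a further reaction of the class: its electronic barrier plus 13.2 kcal/mol, margin 1.1 kcal/mol: enough in at least four of five counted reactions. Here: 19.5 kcal/mol by the sum, 19.2 kcal/mol by the calculation: 0.3 kcal/mol apart, inside the margin.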